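`N#C[C:4]1([OH:6])C[CH2:7]1.[CH2:2]=[CH2:3]`

Two bonds have to be made, C2-H6 and C7-C3, and two have to be broken, O6-H6 and C7-C4. The reactants are the cyclopropanol `N#CC1(O)CC1`, written with labels as `N#C[C:4]1([OH:6])C[CH2:7]1`, and ethene, `[CH2:2]=[CH2:3]`. The carbon C4 of the three-membered ring carries both the cyano group and the hydroxyl group, whose oxygen is O6 and whose hydrogen is H6. The ring methylene C7 is bonded to C4. In the product `N#C[C:4](C[CH2:7][CH2:3][CH3:2])=[O:6]` the three-membered ring is gone. The former H6 now sits on C2, and C7 is joined to C3, so the two carbons of ethene have been inserted as the end of an open chain. C4-O6 rises to a double bond, and C3-C2 drops to a single bond. The atoms H6, C2, C3, C7, C4 and O6 are linked in this sequence by the bonds that change, so the reacting atoms form a ring of six atoms at the transition state.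

Several questions are open. Does the hydrogen move in the same stage as the carbon skeleton is rebuilt? Where on the path does the transition state lie? How far has each bond come there? How high is the barrier?

Two conventions are needed for the answers. For the bonds, by bond order is meant the Wiberg bond order in the IAO basis, by charge the IAO charge. For the energies, the level is B3LYP-D3(BJ)/def2-SVP in the gas phase and the energies are given in electronic energy, unless something else is named; a barrier is counted from the complex of the two partners.

As for the number of stages, the calculation finds that the path has a single stage. The path can then be followed from the reactant end, and the thing to look at on the climb is the position of H6 between O6 and C2, beside the state of the ring bond at C7. The calculation gives that at 25% of the stretch of the path in which the bonds change the electronic energy at B3LYP-D3(BJ)/def2-SVP in the gas phase is 34.7 kcal/mol above the complex of the two partners, with C2-H6 at 1.55 Å (bond order 0.21), C7-C3 at 2.42 Å (0.15), O6-H6 at 1.06 Å (0.64), C7-C4 at 1.83 Å (0.67).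

The next thing to look for is the top of the path. According to the calculation, the transition state lies at 35% of the stretch of the path in which the bonds change, and judged by how far the bond changes have come, the transition state is central. Which of the changing bonds has come further there? For the two bonds of the hydrogen the calculation finds that at the transition state, O6-H6 and C2-H6 are about equally far along. For the two new bonds, C2-H6 is further along than C7-C3 at the transition state. The height of this point comes out of the calculation as a 42.2 kcal/mol barrier in electronic energy above the complex of the two partners at B3LYP-D3(BJ)/def2-SVP in the gas phase. On the same geometries the calculation gives a 50.8 kcal/mol barrier in electronic energy above the complex of the two partners at ωB97M-V/def2-TZVP//B3LYP-D3(BJ)/def2-SVP in the gas phase.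

Beyond the top, what remains to be looked at is the distance between C7 and C3, and what is left of the contacts of C4 with C7 and of O6 with H6. On the product side the calculation finds that at 74% of the stretch of the path in which the bonds change the electronic energy at B3LYP-D3(BJ)/def2-SVP in the gas phase is 16.7 kcal/mol above the complex of the two partners, with C2-H6 at 1.09 Å (bond order 0.89), C7-C3 at 2.07 Å (0.84), O6-H6 at 1.77 Å (0.05), C7-C4 at 2.15 Å (0.12).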